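Bonds to make and break, read straight off the drawing: `C=CC[N+:8](=[CH2:4])[O-:2].C=CC[CH:3]=[CH2:6]>>C=CC[N:8]1[CH2:4][CH2:6][C@H:3](CC=C)[O:2]1`. The step drawn here, read from left to right, is a 1,3-dipolar cycloaddition of a nitrone to an alkene. Two bonds form: C4-C6 and O2-C3. No bond breaks as drawn; C4-N8 drops to a single bond, and C6-C3 drops to a single bond too. Note to self on who is who. On the left is the nitrone: N8 carries the formal plus charge, the allyl group, a double bond to the methylene carbon C4, and the oxygen O2 with the formal minus charge. Its partner has two separate terminal double bonds, linked through one methylene carbon. The reacting one joins C3 and C6: C6 is the methylene end, and C3 bears one hydrogen and the allyl group. C4-C6 links the nitrone's carbon to that methylene end, and O2-C3 links the nitrone's oxygen to the substituted alkene carbon. At the saddle point the reacting atoms form a ring of five atoms, and the shape is exo, with allyl as the reference group. New in the product is a saturated five-membered ring with N8 and O2 as neighbours, neutral as drawn, and C3 is a stereocentre bearing O2.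
B3LYP-D3(BJ)/def2-SVP for energies, geometries and harmonic frequencies alike, ideal gases at 298.15 K and 1 atm each; in this class two molecules meet at the saddle point, and barriers count from the separated molecules. A free energy of activation holds more than the electronic barrier: the changes in zero-point energy and thermal enthalpy, and the entropy change times minus the temperature. +13.4 kcal/mol: that is the correction of this step, whose barrier is 5.5 kcal/mol in electronic energy and 18.9 kcal/mol in free energy. Taken alone the entropy term amounts to +12.6 kcal/mol; joining two freely moving molecules into one unit at the saddle point trades translation and rotation for vibration. Counted over 318 of the class's steps, the correction has a median of +14.6 kcal/mol; the middle four fifths reach from +13.6 kcal/mol to +15.5 kcal/mol; the step told here lies under that range. Adding 14.6 kcal/mol to the electronic barrier of each of these steps gave the one in free energy to within 1.0 kcal/mol in at least four cases in five: the margin to keep. This step's own sum, 20.1 kcal/mol, misses the computed 18.9 kcal/mol by 1.2 kcal/mol: outside the margin.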